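Question: how high is the barrier of `Br/[CH:9]=[CH:2]/[CH:4]=[CH2:1].O=C[C:5](F)=[CH2:8]>>O=C[C@@:5]1(F)[C@H:9](Br)[CH:2]=[CH:4][CH2:1][CH2:8]1`, and which number does the word barrier stand for?

Bromine sits on C9, a diene end whose neighbour is C2, and the other diene end, C1, is a bare methylene end. On the second molecule, C5 carries fluorine and the formyl group, and C8 is a bare methylene end. Two bonds form, C1-C8 and C9-C5. C4-C2 rises to a double bond, C1-C4 drops to a single bond, C2-C9 drops to a single bond and C8-C5 drops to a single bond. The product ring holds six carbons. As drawn, from left to right, this step is a Diels-Alder reaction. The transition state in question is exo, with the formyl group s-cis to the reacting C8-C5 double bond.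

The forecaster reasoned that fluorine and the aldehyde group should lower the barrier. The forecaster thought that building a quaternary C5 next to the bromine-bearing C9 should raise it. The forecaster reasoned that exchanging two pi bonds for two sigma bonds should release energy. The forecaster expected lost conjugation in the aldehyde part and the new closeness of the substituents to temper that gain.

The level is ωB97M-V/def2-TZVP//B3LYP-D3(BJ)/def2-SVP in the gas phase, the energies are given in electronic energy and a barrier is counted from the separated molecules, unless something else is named. The answer to the question then starts from an 18.1 kcal/mol barrier at ωB97M-V/def2-TZVP//B3LYP-D3(BJ)/def2-SVP in the gas phase, in electronic energy, above the separated molecules. The blind forecast of 19.0 kcal/mol for the barrier in electronic energy above the separated molecules at ωB97M-V/def2-TZVP//B3LYP-D3(BJ)/def2-SVP in the gas phase was 0.9 kcal/mol too high, which counts as a hit.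

The kind of energy comes next. Zero-point energy brings a 19.9 kcal/mol barrier at ωB97M-V/def2-TZVP//B3LYP-D3(BJ)/def2-SVP in the gas phase, in electronic energy with zero-point energy, above the separated molecules. Enthalpy brings a 19.2 kcal/mol barrier at ωB97M-V/def2-TZVP//B3LYP-D3(BJ)/def2-SVP in the gas phase, in enthalpy, above the separated molecules.

The free energy of activation is the difference in free energy between the saddle point and the separated molecules in a chosen standard state. This quantity comes to a 32.6 kcal/mol barrier at ωB97M-V/def2-TZVP//B3LYP-D3(BJ)/def2-SVP in the gas phase, in free energy (harmonic, 1 atm), above the separated molecules. The treatment of the low modes gives a 33.5 kcal/mol barrier at ωB97M-V/def2-TZVP//B3LYP-D3(BJ)/def2-SVP in the gas phase, in free energy (low modes after Grimme, 1 atm), above the separated molecules. The other standard state gives a 30.7 kcal/mol barrier at ωB97M-V/def2-TZVP//B3LYP-D3(BJ)/def2-SVP in the gas phase, in free energy (harmonic, 1 M), above the separated molecules. Both changes in one number give a 31.6 kcal/mol barrier at ωB97M-V/def2-TZVP//B3LYP-D3(BJ)/def2-SVP in the gas phase, in free energy (low modes after Grimme, 1 M), above the separated molecules.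

The level of theory is a separate choice. Keeping the structures of the saddle point and of the minima on both sides as B3LYP-D3(BJ)/def2-SVP gave them, the barrier in electronic energy above the separated molecules in the gas phase is 10.2 kcal/mol at B3LYP-D3(BJ)/def2-SVP, 13.5 kcal/mol at B3LYP-D3(BJ)/def2-TZVP, 15.1 kcal/mol at ωB97X-D/def2-SVP and 18.1 kcal/mol at ωB97M-V/def2-TZVP. In electronic energy in the gas phase, the change from B3LYP-D3(BJ)/def2-SVP to B3LYP-D3(BJ)/def2-TZVP//B3LYP-D3(BJ)/def2-SVP raises the barrier, counted from the separated molecules, by 3.3 kcal/mol. Likewise, in electronic energy in the gas phase, the change from B3LYP-D3(BJ)/def2-SVP to ωB97X-D/def2-SVP//B3LYP-D3(BJ)/def2-SVP raises the barrier, counted from the separated molecules, by 4.9 kcal/mol.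

The step leads to the ring product. The calculation closes with a reaction energy of -48.6 kcal/mol at ωB97M-V/def2-TZVP//B3LYP-D3(BJ)/def2-SVP in the gas phase, in electronic energy, between the separate, relaxed molecules of the two sides. The blind forecast of -38.0 kcal/mol for the reaction energy in electronic energy between the separate, relaxed molecules of the two sides at ωB97M-V/def2-TZVP//B3LYP-D3(BJ)/def2-SVP in the gas phase was 10.6 kcal/mol too high. The path has a reaction energy of -46.4 kcal/mol at ωB97M-V/def2-TZVP//B3LYP-D3(BJ)/def2-SVP in the gas phase, in electronic energy, between the minima at the two ends of the path. It also has a reaction energy of -42.8 kcal/mol at B3LYP-D3(BJ)/def2-SVP in the gas phase, in electronic energy, between the minima at the two ends of the path.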